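`[OH-:9].C[CH2:1][Br:6]`

The forecaster saw the two drawn molecules, the list of bonds that change, the level of theory and the medium, and no number from the calculation. The structures themselves say this much. An anion with a formal negative charge on oxygen meets a bromoalkane of two carbons, in which C1 carries two hydrogens, a methyl group and the bromine. In the products the oxygen is bonded to C1 and the bromine leaves as an anion. Two bonds are involved: O9-C1 forms and C1-Br6 breaks. For the naming, partner A is `[OH-:9]`, which bears O9, and partner B is `C[CH2:1][Br:6]`, which bears C1 and Br6.

The forecaster pictured a substitution with attack on the carbon from the side opposite the leaving bromide. It reasoned that the methyl group would hamper the approach only slightly, so the step should be facile. The forecaster judged bromide a good leaving group with a weak, polarizable bond to carbon, which should keep the barrier down. It reasoned further that the continuum would leave the anion a strong nucleophile. The forecaster argued that trading the bond to bromine for a strong bond to oxygen should release energy, and that this should push the transition state toward the reactant side. The breaking bond was therefore expected to be stretched clearly beyond its normal length, while the forming bond was expected to remain long compared with its final value. For the barrier, the forecaster reasoned that no complex of ion and dipole was counted as starting point, and that the polar medium would remove much of the stabilisation of such a complex.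

The geometry comes before the energies. For the forming bond, the calculation gives O9-C1 at 2.35 Å at the transition state, against O9-C1 at 1.43 Å at the product end of the path. On this length: the blind forecast of 2.10 Å for O9-C1 at the transition state is 0.25 Å shorter than the calculated value. For the breaking bond, the calculation gives C1-Br6 at 2.00 Å at the reactant end of the path and C1-Br6 at 2.35 Å at the transition state. On this length: the forecast of 2.42 Å for C1-Br6 is 0.07 Å longer than the calculated value and counts as a hit.

How far have the two bonds changed at the saddle point? A convention is needed here: by bond order is meant the Wiberg bond order in the IAO basis, by charge the IAO charge, at B3LYP-D3(BJ)/ma-def2-SVP (with p functions on hydrogen). The calculation gives a bond order of 0.25 for O9-C1 at the transition state and a bond order of 0.58 for C1-Br6. In terms of progress, O9-C1 has covered 26% of the way to its product bond order, and C1-Br6 has covered 38% of the way to its product bond order. According to the calculation, the two forming and breaking bonds have made 32% of their change in bond order on average. On the position of the saddle point: the blind forecast that the transition state would be early holds: the transition state is early.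

The energies remain, and their convention is stated once: unless something else is named, an energy here is an electronic energy at ωB97M-V/def2-TZVP on geometries from B3LYP-D3(BJ)/ma-def2-SVP (with p functions on hydrogen) in a conductor-like polarizable continuum model of acetonitrile, and a barrier is counted from the separated molecules; the geometries were optimised in that medium too. The calculation gives a -54.3 kcal/mol reaction energy in electronic energy between the separate, relaxed molecules of the two sides at ωB97M-V/def2-TZVP//B3LYP-D3(BJ)/ma-def2-SVP (with p functions on hydrogen) in a conductor-like polarizable continuum model of acetonitrile. At the level of the geometries, the cost of the climb can be split between the partners: the 0.0 kcal/mol of electronic energy to distort partner A, the 10.8 kcal/mol of electronic energy to distort partner B and the electronic interaction energy of -3.6 kcal/mol between them add up to the barrier of 7.2 kcal/mol in electronic energy above the separated molecules at B3LYP-D3(BJ)/ma-def2-SVP (with p functions on hydrogen) in a conductor-like polarizable continuum model of acetonitrile. For the climb itself, the calculation gives a barrier of 5.5 kcal/mol in electronic energy above the separated molecules at ωB97M-V/def2-TZVP//B3LYP-D3(BJ)/ma-def2-SVP (with p functions on hydrogen) in a conductor-like polarizable continuum model of acetonitrile. On this height: the blind forecast of 13.0 kcal/mol for the barrier in electronic energy above the separated molecules at ωB97M-V/def2-TZVP//B3LYP-D3(BJ)/ma-def2-SVP (with p functions on hydrogen) in a conductor-like polarizable continuum model of acetonitrile lies 7.5 kcal/mol over the calculated value.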